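`CS[C@H]1C[C@@:8]2(C)[N:5]=[N:4][C@@H:3]1[N:9]=[N:6]2`

A methyl group sits on C8 and a hydrogen on C3; the ring carbon bonded to C3 bears a methylthio group, and a methylene group is bonded to C8. The step as drawn is `CS[C@H]1C[C@@:8]2(C)[N:5]=[N:4][C@@H:3]1[N:9]=[N:6]2>>CS[C@H]1C[C:8](C)=[N:5][N:4]=[CH:3]1.[N:9]#[N:6]`.

The step drawn here, read from left to right, is a retro-Diels-Alder loss of dinitrogen from the bicyclic adduct of an azine and an alkene.

What is the molecule on the left? It is a bicycle with bridgeheads C8 and C3, spanned by three bridges of two atoms each: N4 and N5, drawn with a double bond; N6 and N9, also drawn with a double bond; and the two saturated carbons. Any two of these bridges make a six-membered ring.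

What stands on the right? There are two molecules. One is dinitrogen, made of N6 and N9. The other is a single six-membered ring of four carbons and two adjacent nitrogens, N4 and N5.

Which bonds are gone, and which are new? C8-N6 and N9-C3 break. C8-N5 rises to a double bond, and C3-N4 rises to a double bond, while N4-N5 drops to a single bond. N6-N9, drawn double on the left, is the triple bond on the right. C8 and C3 each have three neighbours on the right, where the left shows four.

One set of geometries, optimised at B3LYP-D3(BJ)/def2-SVP, serves both levels; the energies are electronic, in the gas phase; reaction energies are differences between the separate, relaxed molecules of the two sides.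

This step's reaction energy reads -34.3 kcal/mol at B3LYP-D3(BJ)/def2-SVP and -39.7 kcal/mol at B3LYP-D3(BJ)/def2-TZVP: a shift of -5.4 kcal/mol.

For this class (538 counted steps), the same change of level shifts the reaction energy by -5.9 kcal/mol in the median, by -6.4 kcal/mol to -5.3 kcal/mol in eight of ten; among those counted, this step lies inside that span.

Given a further step of the class, the reaction energy at B3LYP-D3(BJ)/def2-TZVP is estimated as the one at B3LYP-D3(BJ)/def2-SVP less 5.9 kcal/mol; 0.6 kcal/mol is the margin, as far as that span reaches from the median; the margin is on the shift between the two levels alone, not on how accurate either level is.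

This step by the rule: -34.3 kcal/mol less 5.9 kcal/mol comes to -40.2 kcal/mol; the value computed at B3LYP-D3(BJ)/def2-TZVP is -39.7 kcal/mol, a gap of 0.5 kcal/mol, inside the margin.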